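Which bonds change in `C[Si](C)(C)[N:3]=[N+:2]=[N-:9].C/[CH:6]=[CH:8]\CC#N>>C[Si](C)(C)[N:3]1[N:2]=[N:9][C@@H:6](C)[C@H:8]1CC#N`, how high is the barrier, and what does the transition state look like?

The forecaster thought that neither the methyl group on C6 nor the cyanomethyl arm on C8 would conjugate with the double bond. It reasoned that a methylene would insulate the cyano group, and that the alkene would behave like a plain dialkyl olefin.

As drawn, from left to right, this step is a 1,3-dipolar cycloaddition of an azide to an alkene. Partner A is `C[Si](C)(C)[N:3]=[N+:2]=[N-:9]`, which bears N2, N3 and N9, and partner B is `C/[CH:6]=[CH:8]\CC#N`, which bears C6 and C8. Now read the drawing with me. Two bonds form: N3-C8 and N9-C6. Those two closures give a five-membered ring holding N3, N2, N9, C6 and C8. In the same step, N3-N2 drops to a single bond and C8-C6 drops to a single bond. The trimethylsilyl group stays on N3, and the cyanomethyl arm stays on C8.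

What would somebody make of this with no computer at hand? The forecaster argued that the azide would have to bend and that the alkene would have to pyramidalize before much bonding could begin. It concluded that the barrier of such a weakly activated alkene would be paid in that bending and pyramidalizing. It reasoned that the silyl group on N3 would raise the occupied orbital energy of the azide a little, but that the approach of N3 to C8 beside the cyanomethyl arm would take back part of that gain.

The two new contacts came next. The forecaster mistook N9 for the more nucleophilic end of the azide, which is in fact the silyl-bearing N3. The forecaster reasoned that the methyl-bearing C6 would be the easier carbon to reach. It expected the N9-C6 distance to be somewhat shorter at the transition state, and that N3-C8 would lag slightly. It expected both distances to lie well above the product bond lengths. The forecaster concluded that the transition state would be central.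

Now take these points one at a time, beginning with the path itself. The path runs in one stage, and the saddle point carries a single imaginary frequency of 429i cm-1.

How long are the new contacts? The optimised structure has an N3-C8 distance of 2.12 Å at the transition state, and the path ends with an N3-C8 distance of 1.47 Å at the product end of the path. The blind forecast of 2.32 Å for N3-C8 at the transition state turned out 0.20 Å too long.

Turn to the other new contact. The optimised structure has an N9-C6 distance of 2.05 Å, and the path ends with an N9-C6 distance of 1.49 Å at the product end of the path. The blind forecast of 2.20 Å for N9-C6 at the transition state turned out 0.15 Å too long, which counts as a hit. Placed side by side, N9-C6 at the transition state, 2.05 Å, is shorter than N3-C8, 2.12 Å.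

Lengths are one measure, and bond orders are another. A word on terms: by bond order is meant the Wiberg bond order in the IAO basis, by charge the IAO charge, at B3LYP-D3(BJ)/def2-SVP. Among the bonds of the two partners, the calculation has N3-N2 with a bond order of 1.46 at the transition state, N2-N9 with a bond order of 2.03 and C8-C6 with a bond order of 1.47. For the new bonds, the bond order of N3-C8 at the transition state, 0.37, and that of N9-C6, 0.42, are about the same. Measured along the way to the product, N3-C8 has covered 38% of the way to its product bond order at the transition state, and N9-C6 has covered 42% of the way to its product bond order. The two forming bonds have made 40% of their change in bond order on average. The pair of new bonds shows a synchronicity of 0.94 at the transition state.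

Where, then, does the transition state stand? The blind forecast that the transition state would be central holds: the transition state is central.

Which way does charge move between the partners? Partner A has taken up 0.04 e of charge at the transition state, and partner B has given up 0.04 e of charge at the transition state. For the frontier orbitals of the pair, the gap from the HOMO of partner B to the LUMO of partner A at B3LYP-D3(BJ)/def2-SVP, 7.4 eV, is larger than the gap from the HOMO of partner A to the LUMO of partner B at B3LYP-D3(BJ)/def2-SVP, 6.9 eV.

That leaves the energies, and again a word on terms: energies are given in electronic energy at M06-2X/def2-TZVP//B3LYP-D3(BJ)/def2-SVP in the gas phase and a barrier is counted from the separated molecules, unless something else is named. Across the whole step the calculation has a -22.8 kcal/mol reaction energy in electronic energy between the separate, relaxed molecules of the two sides at M06-2X/def2-TZVP//B3LYP-D3(BJ)/def2-SVP in the gas phase.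

What does it cost to reach the saddle point? Split the climb into its parts. The electronic distortion energy of partner B at B3LYP-D3(BJ)/def2-SVP in the gas phase, 11.2 kcal/mol, is smaller than that of partner A, 26.1 kcal/mol. The 26.1 kcal/mol of electronic energy to distort partner A, the 11.2 kcal/mol of electronic energy to distort partner B and the electronic interaction energy of -22.5 kcal/mol between them add up to the barrier of 14.8 kcal/mol in electronic energy above the separated molecules at B3LYP-D3(BJ)/def2-SVP in the gas phase.

The figure for the climb on the energy convention named above is a barrier that comes to 23.9 kcal/mol in electronic energy above the separated molecules at M06-2X/def2-TZVP//B3LYP-D3(BJ)/def2-SVP in the gas phase. The blind forecast of 24.5 kcal/mol for the barrier in electronic energy above the separated molecules at M06-2X/def2-TZVP//B3LYP-D3(BJ)/def2-SVP in the gas phase turned out 0.6 kcal/mol too high, which counts as a hit.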